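The bonds to be made and broken stand in the drawn step `C(C[N:5]([C@H](C(=O)N1CCC[C@H]1C(=O)O)C)[C@@H](CNC(=O)c1ccccc1)C(O)=O)C[CH2:4][Br:2]>>[N+:5]1([CH2:4]CCC1)([C@H](C(=O)N1CCC[C@H]1C(=O)O)C)[C@H](C(=O)O)CNC(=O)c1ccccc1.[Br-:2]`: N5-C4 forms and C4-Br2 breaks. In kind, the step is a ring closure in which an amine displaces bromide from its own chain. In the reactant N5 is a neutral amine nitrogen with three carbon neighbours: a chain of four methylene groups whose terminal carbon C4 bears Br2; a methine carbon with a methyl group and an amide carbonyl; and a methine carbon with a carboxylic acid group and a methylene group bonded to a benzamide nitrogen. The product holds a five-membered ring containing nitrogen, with a positive formal charge on that nitrogen, and bromide appears as an anion.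

What geometry does this exchange have at the saddle point? How close are N5 and C4 there, and how long is C4-Br2? For comparison, the computed structure has C4-Br2 of length 1.95 Å at the reactant end. The saddle point shows N5-C4 measuring 1.99 Å and C4-Br2 at 2.54 Å at the saddle point. The new ring has an N5-C4 distance of 1.53 Å at the product end of the path.

The bond orders are Wiberg values, from GFN2-xTB. How far has each bond changed at the saddle point? The calculated structure has N5-C4 with a bond order of 0.37 in the transition state and C4-Br2 with a bond order of 0.51.

How high does the barrier lie, and where does the step finish? The neural network potential OrbMol v2 supplied both geometries and energies. The zero is the reactant-side minimum, with gas-phase free energy (1 atm, 298 K, Grimme's treatment of low modes), except where stated. The computation shows a 30.5 kcal/mol barrier. For the step as a whole it yields a reaction energy of 6.1 kcal/mol, from one end of the path to the other, where the products lie together as an ion pair. One starting conformer lies behind the barrier. The potential was fitted to ωB97M-V in def2-TZVPD. The reaction energy is uphill only because nothing solvates the ions in the gas phase: in a polar solvent such a ring closure runs downhill, to the ammonium salt.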